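The forecaster could see the drawn structures, the list of bonds that change, the level of theory and the medium; no calculated number was in view. The reactant `C/[CH:3]=[C:6](\C)[CH2:9][NH2:4]` carries a vinylic hydrogen, H3, on C3 and an amine hydrogen, H4, on N4. The products are the imine `C=N`, the alkyne `CC#CC` and dihydrogen `[H][H]`. Read as a whole, the step is `C/[CH:3]=[C:6](\C)[CH2:9][NH2:4]>>[NH:4]=[CH2:9].C[C:3]#[C:6]C.[H][H]`. Six atoms make up the reacting ring: H3, C3, C6, C9, N4 and H4. Within this ring C3-H3 breaks, N4-H4 breaks and C9-C6 breaks, while H4-H3 forms. In the drawn structures C6-C3 goes from double to triple and C9-N4 rises to a double bond.

The forecaster reasoned that three sigma bonds are given up in exchange for one sigma bond and two further pi bonds. It reasoned that one of the lost bonds is a strong vinylic bond from carbon to hydrogen, and that the second pi bond of an alkyne is weaker than its first. From this balance the forecaster inferred a costly step, and the saddle point was expected to lie late on the path. Both bonds from hydrogen to a heavy atom should then be stretched well beyond their resting lengths at the saddle point. The forecaster thought that the methyl groups on C3 and C6 would help only slightly. The forecaster argued that the nitrogen lone pair could offer no assistance, on the mistaken premise that it would itself be consumed in the new pi bond of the imine, whose nitrogen in fact keeps a lone pair. Forcing two hydrogens to meet across the ring was expected to add to the cost. The barrier was guessed from these contributions.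

The geometry comes before the energy. For the vinylic hydrogen the calculation gives C3-H3 at 1.10 Å at the reactant end of the path and C3-H3 at 1.66 Å at the transition state. On this length: the forecast of 1.50 Å for C3-H3 came out 0.16 Å too short. For the amine hydrogen the calculation gives N4-H4 at 1.02 Å at the reactant end of the path and N4-H4 at 1.50 Å at the transition state. On this length: the forecast of 1.40 Å for N4-H4 came out 0.10 Å too short, which counts as a hit. The carbon skeleton opens in the same step, and the calculation places C9-C6 at 1.52 Å at the reactant end of the path and C9-C6 at 2.32 Å at the transition state. The two hydrogens approach each other, with H4-H3 at 0.88 Å against H4-H3 at 0.77 Å at the product end of the path.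

How far has each bond come at the saddle point? A convention is needed here: charges are IAO charges and bond orders are Wiberg bond orders in the IAO basis, at B3LYP-D3(BJ)/def2-SVP. The calculation finds that C3-H3 has covered 75% of the way to its product bond order at the transition state, and that N4-H4 has covered 71% of the way to its product bond order. For the skeleton and for the new bond, C9-C6 has covered 73% of the way to its product bond order, and H4-H3 has covered 63% of the way to its product bond order. The two bonds that gain multiple character show a bond order of 2.47 for C6-C3 and a bond order of 1.68 for C9-N4. According to the calculation, on average the four forming and breaking bonds stand at 70% of their change in bond order. On the position of the saddle point: the blind forecast that the transition state would be late holds: the saddle point is late. As for the course of the path, the path runs in one stage, and along the path C3-H3 and N4-H4 change together.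

What remains is the height of the saddle point. The convention for energies is this: unless something else is named, an energy here is an electronic energy at M06-2X/def2-TZVP on geometries from B3LYP-D3(BJ)/def2-SVP in the gas phase, and a barrier is counted from the minimum at the reactant end of the path. The calculation gives a 63.6 kcal/mol reaction energy in electronic energy between the minima at the two ends of the path at M06-2X/def2-TZVP//B3LYP-D3(BJ)/def2-SVP in the gas phase. For the climb to the saddle point the calculation gives a barrier in electronic energy above the minimum at the reactant end of the path at M06-2X/def2-TZVP//B3LYP-D3(BJ)/def2-SVP in the gas phase that comes to 104.0 kcal/mol. On the barrier: the blind forecast of 68.0 kcal/mol for the barrier in electronic energy above the minimum at the reactant end of the path at M06-2X/def2-TZVP//B3LYP-D3(BJ)/def2-SVP in the gas phase came out 36.0 kcal/mol too low.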